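Which bonds have to be made and broken between the labelled atoms of `COC/[CH:9]=[CH:4]/[CH2:1][B:2]1OCCO1>>COC[C@@H:9]([CH:4]=[CH2:1])[B:2]1OCCO1`? As drawn, from left to right, this step is a 1,3-borotropic shift of an allylboron compound.

One bond to boron is made and one is lost: B2-C9 forms, and B2-C1 breaks. Boron has three neighbours on each side of the arrow, two oxygens and one carbon. The carbon is C1 in the reactant and C9 in the product.

What has to change along the carbon chain between those two atoms? The three carbons C1, C4 and C9 make up the allyl unit. In the reactant, C4 and C9 share the double bond, and C1 is a methylene carbon joined to boron. C1-C4 rises to a double bond, and C4-C9 drops to a single bond. The double bond thus moves by one position along the chain, and C1 becomes the methylene end of a vinyl group.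

Which groups stand on these carbons? C1 carries two hydrogens on both sides of the arrow and no other group. C4 carries one hydrogen on both sides and stands between the other two carbons of the unit. C9 carries one hydrogen and a methoxymethyl group, on both sides as well. The ether oxygen of that group stands one carbon away from C9, not on C9 itself. In the product, C9 bears four different groups: hydrogen, methoxymethyl, vinyl and boron. It is a stereocentre there, and the product is drawn as one enantiomer.

What does boron carry besides the allyl unit? Boron belongs to a five-membered ring made of boron itself, two oxygens and two methylene carbons. That ring is drawn alike in both structures, and none of its bonds changes.

What does the step do to the molecule as a whole? One molecule goes in and one comes out, and reactant and product are isomers. In the product, boron again stands on a carbon next to a double bond: C9 is joined to C4, and C4 now shares its double bond with C1.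

Counted from the minimum at the reactant end of the path, the energies are electronic, at B3LYP-D3(BJ)/def2-SVP in the gas phase; how far a bond has come is measured by the share made of its change in Wiberg bond order from end to end of the path. 41.6 kcal/mol is the barrier, +2.7 kcal/mol the reaction energy. The saddle point has B2-C9 at 1.81 Å (bond order 0.54) and B2-C1 at 1.87 Å (bond order 0.49).

At the saddle point the two forming and breaking bonds have come 53% of their way on the mean; its class, 135 steps computed alike, has a median of 54%, with eight of ten from 49% to 59%: this step lies inside that span. Up to a reaction energy of +4.5 kcal/mol, their median, these steps make up the less uphill half, with saddle points at a median of 52%; the other half at 54%: 2 points apart, the less uphill half the less far along, but step by step the tie is weak (a correlation of +0.49 between reaction energy and progress; under +0.50): in this class the two halves do not part clearly; this step is of the less uphill half. Three classes computed alike, in the order of their median reaction energies, each with that median and with the median of how far the bonds have come at its saddle points: an uncatalysed four-centre hydrosilylation of a carbonyl group, 44 steps: -36.5 kcal/mol, 42%; a 1,3-dipolar cycloaddition of a nitrone to a thiocarbonyl group, 32 steps: -15.2 kcal/mol, 34%; this step's class, 135 steps: +4.5 kcal/mol, 54%. Eight of ten or more of the steps of this step's class keep within 5 points of its median; allow for as much on a next step of the class.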